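The groups on the reacting atoms can be read straight off the drawing: `[CH2:5]=[NH+:9][CH2-:8].c1cc(C[C:1]#[CH:3])co1>>c1cc(C[C:1]2=[CH:3][CH2:5][NH:9][CH2:8]2)co1`. The left partner is an open chain of three heavy atoms. C5 and C8 are plain methylene ends, each with two hydrogens, and N9 between them carries one hydrogen. N9 bears a formal plus charge, C8 bears a formal minus charge, and C5 is double-bonded to N9. The right partner is an alkyne. Its end carbon, C3, carries one hydrogen. The inner carbon, C1, carries a methylene link, and that link runs to a furan ring, joining it at a carbon one atom removed from the ring oxygen. In the reaction the two partners join at both ends of the chain: C5-C3 forms as one new bond and C8-C1 forms as the other. C5-N9 drops to a single bond, and C3-C1 goes from a triple to a double bond. What is new in the product is a five-membered ring holding one nitrogen, N9, which is now neutral and bears its hydrogen between two ring methylene carbons, C5 and C8.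

This reaction's class has a card (a summary in numbers, counted over reactions of one class), which rests on 39 reactions of our own computing; each is, as drawn, a 1,3-dipolar cycloaddition of an azomethine ylide to an alkyne; these reactions all pair an azomethine ylide with a terminal alkyne; where a reaction has more than one path, the card counts the one that bonds the substituted carbon of the alkyne to an unsubstituted carbon end of the dipole; in all they have 7 to 11 non-hydrogen atoms. Measured from the separated molecules, every barrier here is an electronic energy at ωB97M-V/def2-TZVP//B3LYP-D3(BJ)/def2-SVP in the gas phase. From -2.4 kcal/mol to 1.9 kcal/mol run the middle eight tenths of the card's barriers; the median of all is -0.1 kcal/mol; a minus sign means a saddle point that lies below the separated molecules. Tried on its own members, each left out in turn, the median of the others misses the calculated barrier by 1.7 kcal/mol on the mean; 69% of these estimates lie within two kcal/mol. Without this reaction in the count the card's median, its estimate, is -0.2 kcal/mol. This reaction's calculated barrier is 1.6 kcal/mol. Among the card's barriers this one lies inside the span that holds eight of ten. The estimate missed by 1.8 kcal/mol, too low; that is about as large as the card's mean error of 1.7 kcal/mol. The card tells the two forming bonds by their length: in each of its reactions the shorter one and the longer one; at the saddle point, the card has the shorter forming bond (C8-C1 here) between 2.39 Å and 2.53 Å in eight of ten reactions and estimates 2.51 Å; calculated: 2.51 Å; the card has the longer forming bond (C5-C3 here) between 2.51 Å and 2.66 Å in eight of ten reactions and estimates 2.55 Å; calculated: 2.52 Å.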